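`C[C:6](=O)[O:2]N[C:5](N)=[O:9]`

Two bonds have to be made, C5-O2 and C6-O9, and one has to be given up: C6-O2 breaks. In the reactant `C[C:6](=O)[O:2]N[C:5](N)=[O:9]` the acetyl carbon C6 is held by O2, the oxygen that stands on nitrogen, and the carbonyl carbon C5 of the urea part carries an amino group and the doubly bonded O9. In the product `C[C:6](=O)[O:9][C:5]1(N)N[O:2]1` the acetyl group has moved over to O9. C5-O9 drops to a single bond, and O2, set free from C6, is now joined to C5. O2 and C5 are both bonded to the same nitrogen, so a ring of three atoms closes in the product, made of C5, that nitrogen and O2. At the saddle point the reacting atoms C5, O2, C6 and O9 form a ring of four atoms. The saddle point and the minima on both sides of it were optimised at B3LYP-D3(BJ)/def2-SVP in the gas phase; every other level enters as a single point on these structures.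

Three questions are open. How high is the barrier of this acyl shift with ring closure at the level of the geometries? What do the other levels give for it? What does the product cost against the reactant? Throughout, energies are given in electronic energy at B3LYP-D3(BJ)/def2-SVP in the gas phase, unless something else is named, and a barrier is counted from the minimum at the reactant end of the path.

For the climb to the saddle point, keeping the structures of the saddle point and of the minima on both sides as B3LYP-D3(BJ)/def2-SVP gave them, the barrier in electronic energy above the minimum at the reactant end of the path in the gas phase is 63.0 kcal/mol at B3LYP-D3(BJ)/def2-SVP, 64.0 kcal/mol at B3LYP/def2-SVP and 60.8 kcal/mol at ωB97M-V/def2-TZVP.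

The reaction energies come next, in the same order of levels. At the level of the geometries the calculation finds a reaction energy of 39.5 kcal/mol in electronic energy between the minima at the two ends of the path at B3LYP-D3(BJ)/def2-SVP in the gas phase. With the dispersion term left out, the result is a reaction energy of 39.9 kcal/mol in electronic energy between the minima at the two ends of the path at B3LYP/def2-SVP//B3LYP-D3(BJ)/def2-SVP in the gas phase. The third level yields a reaction energy of 36.2 kcal/mol in electronic energy between the minima at the two ends of the path at ωB97M-V/def2-TZVP//B3LYP-D3(BJ)/def2-SVP in the gas phase.

There remain the shifts of the barrier against the geometry's own level. As for the dispersion term, at B3LYP-D3(BJ)/def2-SVP, in electronic energy, the D3(BJ) dispersion term moves the barrier, counted from the minimum at the reactant end of the path, by 0.9 kcal/mol, which counts as about the same. As for the third level, in electronic energy in the gas phase, the change from B3LYP-D3(BJ)/def2-SVP to ωB97M-V/def2-TZVP//B3LYP-D3(BJ)/def2-SVP lowers the barrier, counted from the minimum at the reactant end of the path, by 2.2 kcal/mol.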